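The bonds that have to be made and broken are read from the labelled structures: `COC(=O)Oc1ccc[c:6]([O:8]/[C:1](C)=[N:9]/C)c1>>COC(=O)Oc1ccc[c:6]([N:9](C)[C:1](C)=[O:8])c1`. The step drawn here, read from left to right, is a Chapman rearrangement. C6-N9 forms and C6-O8 breaks, and these are the two drawn sigma bonds at stake, both at the ring carbon C6. The reactant is an aryl imidate. In it C6, a member of a six-membered benzene ring, carries O8, and O8 is joined by a single bond to C1. C1 bears a methyl group and is doubly bonded to N9, and N9 carries a methyl group of its own. The product is an aryl amide, in which N9 is bonded to three carbons: C6, C1 and its methyl carbon. O8-C1 rises to a double bond, which leaves O8 as a carbonyl oxygen bonded to C1 alone, and C1-N9 drops to a single bond. Both ring neighbours of C6 are carbons bearing hydrogen. One of them leads on to the ring carbon that carries the methyl carbonate group, which is attached to the ring through an oxygen and stands meta to C6. Reactant and product are both neutral, with no formal charge drawn on any atom. The structures are the gas-phase ones throughout, and a solvent model is laid on them in single-point calculations; one level serves throughout, B3LYP-D3(BJ)/def2-SVP, and the energies are electronic; as its zero a barrier has the reactant at its lowest located minimum. This step's barrier is 39.5 kcal/mol in the gas phase and 37.7 kcal/mol in a conductor-like polarizable continuum model of toluene, a shift of -1.8 kcal/mol with the change of medium. In the class as counted, 151 steps, a median shift of -1.1 kcal/mol is found, and a span of -1.9 kcal/mol to -0.6 kcal/mol for eight of ten; this step belongs to those counted and lies within that span. Turning to a further step of this class, take 1.1 kcal/mol off its barrier in the gas phase to estimate the one in the conductor-like model of toluene, plus or minus 0.8 kcal/mol, the span's greatest distance from the median; no error of a continuum model is in that margin, only the spread of the shift; at 0.8 kcal/mol the margin is over half of the median's 1.1 kcal/mol: the rule says which way the barrier shifts rather than how far. Taking this step as the case, 39.5 kcal/mol less 1.1 kcal/mol is 38.4 kcal/mol; the barrier computed in the conductor-like model of toluene is 37.7 kcal/mol; the gap, 0.7 kcal/mol, lies inside the margin; with nothing taken off the gap would be 1.8 kcal/mol.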